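Notes to self, starting at the reactant end, with every bond still as drawn. The reactant is `O/[C:3](=[CH:7]/[OH:6])[CH:9](O)O`. C3 carries a hydroxyl group and is double-bonded to C7. C7 carries the hydroxyl oxygen O6, and O6 holds H6. On the other side of C3 sits C9, which bears two hydroxyl groups and the hydrogen H9. The products are `O[C:3]([CH:7]=[O:6])=[C:9](O)O` and `[H][H]`.

Reading the two drawings against each other gives the list of changes. C9-H9 breaks. O6-H6 breaks. H6-H9 forms, and that pair of hydrogens leaves as its own molecule. In the carbon skeleton the double bond shifts over: C9-C3 rises to a double bond, C3-C7 drops to a single bond, and C7-O6 rises to a double bond, which leaves an aldehyde at C7. Going round H9, C9, C3, C7, O6, H6 and back to H9, the reacting atoms at the transition state form a ring of six atoms.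

Questions to carry along the path. Where in the stretch of bond changes does the transition state lie? How do the three bonds to hydrogen stand there? Does the path have one stage or several? How high is the top?

Bookkeeping so that I do not misread my own notes: the bond orders are of Wiberg's kind, in the IAO basis and the charges are IAO charges. Also, what follows is electronic energy at B3LYP-D3(BJ)/def2-SVP in the gas phase wherever nothing else is named, with each barrier counted from the minimum at the reactant end of the path.

On the overall shape, the path runs in one stage. As for the location of the top, the transition state comes at 38% of the stretch of the path in which the bonds change, and judged by how far the bond changes have come, the transition state is central.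

Now the point at the top itself. The things to look at there are the gap between the two hydrogens and how each of them is still held by its old partner. In the calculation, 38% into the stretch of the path in which the bonds change, the electronic energy at B3LYP-D3(BJ)/def2-SVP in the gas phase stands at 50.8 kcal/mol above the minimum at the reactant end of the path; H6-H9 is 0.97 Å long (bond order 0.48), C9-H9 is 1.69 Å long (0.31), O6-H6 is 1.29 Å long (0.40). For the pair of bonds that share H6, O6-H6 and H6-H9 are about equally far along at the transition state.

The halfway marks of the three bonds are worth writing down one by one. C9-H9 is half changed at 28% of the stretch of the path in which the bonds change. O6-H6 is half changed at 39% of that stretch, and H6-H9 is half changed at 39% of that stretch.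

Next I move on toward the product end and look at the same three distances again: is the hydrogen pair already at a molecule's length, and what is left of the bonds to C9 and O6? At that stage, 73% into the stretch of the path in which the bonds change, the electronic energy at B3LYP-D3(BJ)/def2-SVP in the gas phase stands at 39.6 kcal/mol above the minimum at the reactant end of the path; H6-H9 is 0.80 Å long (bond order 0.84), C9-H9 is 2.06 Å long (0.06), O6-H6 is 1.63 Å long (0.12).

Last question, the height. The path's own top corresponds to a 50.8 kcal/mol barrier in electronic energy above the minimum at the reactant end of the path at B3LYP-D3(BJ)/def2-SVP in the gas phase. A single-point energy on the same geometries yields a 57.9 kcal/mol barrier in electronic energy above the minimum at the reactant end of the path at ωB97M-V/def2-TZVP//B3LYP-D3(BJ)/def2-SVP in the gas phase.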